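Student: Looking at `c1cc(-c2c(-c3ccncc3)nc([nH]2)-c2ccccc2)[c:5]c(OC[CH:9]=[CH2:3])c1/C=N/O>>c1ccc(-c2nc(c(-c3[c:5]4c(OC[C@H:9]4[CH2:3])c(/C=N/O)cc3)[nH]2)-c2ccncc2)cc1`, what has to happen in this step?

Tutor: Start with the bonds. C9-C5 forms, and nothing is drawn as breaking. C3-C9 becomes a single bond: it is the double bond of the allyl group in the reactant and a single bond in the product.

Now look at what surrounds those atoms. C5 is the ring carbon with the unpaired electron. One of its neighbours bears the imidazole ring, and the other bears the oxygen of the allyl ether. From that oxygen a methylene group leads to C9, and C3 is the terminal methylene carbon. The oxime group sits on the ring carbon next to the one with the oxygen. In the product, C9 is a member of the new ring, while C3 lies outside it and carries the unpaired electron.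

The change drawn is a closure of a five-membered ring by an aryl radical onto an allyl group.

That leaves some open questions. How far apart are C9 and C5 in the transition state? How much has C3-C9 stretched there? Take the second bond across the three structures: the calculation yields C3-C9 at 1.32 Å at the start of the path, C3-C9 measuring 1.34 Å in the transition state and C3-C9 measuring 1.49 Å at the path's product end. For the forming bond, the optimised structures have C9-C5 at 2.33 Å in the transition structure and C9-C5 measuring 1.52 Å at the path's end.

How high is the climb, and where does the step end? Both geometries and energies rest on a neural network potential, OrbMol v2. For the energies, the measure is gas-phase electronic energy, from the minimum on the reactant side. This step has a barrier of 3.7 kcal/mol. It comes with a reaction energy that comes to -32.7 kcal/mol from start to end of the path. The path began from a single initial conformer. The potential approximates ωB97M-V in def2-TZVPD.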